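In `O=[C:5]=[CH:9]F.CC(C)(C)[CH:1]=[O:2]>>CC(C)(C)[C@@H:1]1[C@H:9](F)[C:5](=O)[O:2]1` two bonds have to be made, C9-C1 and C5-O2, and no bond on the list breaks: C9-C5 and C1-O2 each drops to a single bond. Take the two molecules in turn. The ketene `O=[C:5]=[CH:9]F` is a cumulated chain with C5 at its centre, double-bonded to its own oxygen on one side and to C9 on the other. C9 carries the fluorine and one hydrogen. The aldehyde `CC(C)(C)[CH:1]=[O:2]` has C1 as its carbonyl carbon, which carries one hydrogen and a tert-butyl group, and O2 as its carbonyl oxygen.

Each new bond joins an atom of one molecule to an atom of the other. C9 and C5 are neighbours, and C1 and O2 are neighbours, so the two new bonds close a ring. The product `CC(C)(C)[C@H:1]1[O:2][C:5](=O)[C@H:9]1F` is a four-membered lactone. Going round it, C1 is joined to C9, C9 to C5, C5 to O2, and O2 back to C1. The oxygen that C5 brought with it stays outside the ring as the lactone's carbonyl oxygen, and O2 becomes the ring oxygen, with two single bonds. C9 keeps its fluorine and its hydrogen, and C1 keeps its hydrogen and its tert-butyl group. Every atom of both molecules is still present in the product, and C1 and C9 are both stereocentres as drawn. One saddle point links the two molecules to this ring.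

Energies are electronic, at B3LYP-D3(BJ)/def2-SVP; the barrier is counted from the complex of the two partners; each number in a solvent rests on single points at the gas-phase geometries and is set against the gas phase; 0.5 kcal/mol or less counts as about the same. The calculation arrives at a barrier of 17.0 kcal/mol in the gas phase. The conductor-like model lowers the barrier by 1.0 kcal/mol in acetonitrile and lowers it by 0.5 kcal/mol in toluene: the second counts as about the same as in the gas phase. The fluorine on C9 and the tert-butyl group on C1 stand on neighbouring atoms of the drawn ring. SMD lowers the barrier by 1.9 kcal/mol in acetonitrile and lowers it by 1.1 kcal/mol in toluene. The two continuum models part most for acetonitrile: SMD gives a barrier 0.9 kcal/mol lower than the conductor-like model. By charge is meant the IAO charge. As drawn, C5 is the central carbon and C9 the fluorine-bearing carbon of the ketene, while C1 and O2 are the carbonyl carbon and oxygen of the aldehyde; at these atoms C9-C1 and C5-O2 form, and C9-C5 and C1-O2 each drops to a single bond. The labelled atoms bear about as much charge, whatever its sign, at the transition state as at the reactant end of the path. In every 100 steps computed alike whose labelled atoms bear about as much charge, signs aside, at the transition state, acetonitrile in the conductor-like model lowers the barrier in 51, raises it in 16 and leaves it about the same in 33: this step belongs to the 51 with the lower barrier; in SMD acetonitrile lowers this step's barrier.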